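`[N-:4]=[N+:2]=[O:8].C[C:1](C1CCC1)=[CH2:7]>>C[C@:1]1(C2CCC2)[N:4]=[N:2][O:8][CH2:7]1`

`[N-:4]=[N+:2]=[O:8].C[C:1](CC#N)=[CH2:7]>>C[C@:1]1(CC#N)[N:4]=[N:2][O:8][CH2:7]1`

Taken from left to right as drawn, each of the two reactions is a 1,3-dipolar cycloaddition of nitrous oxide to an alkene.

Nitrous oxide stands on the left-hand side of both the cyclobutyl member and the cyanomethyl member, with its atoms in the sequence N4, N2, O8 and N2 at the centre. Beside it stands an alkene in each case: C7 is its terminal methylene carbon, and C1, joined to C7 by the double bond, carries a methyl group and the group that varies. The right-hand side of each reaction is a single molecule with a ring of five atoms, in the sequence C1, N4, N2, O8, C7. This ring has two bonds that the left-hand side lacks: O8-C7 and N4-C1. No bonded pair of atoms on the left is separated on the right, so nothing breaks as drawn; C7-C1 drops to a single bond, and O8-N2 drops to a single bond.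

The one group that is changed sits directly on C1, an atom whose bonds change, on both sides of each reaction. In the cyclobutyl member it is a cyclobutyl ring, attached to C1 through one of its ring carbons. In the cyanomethyl member a methylene carbon stands on C1, and the cyano group stands on that methylene carbon, next to C1 but not on it.

Gas phase and electronic energy are common to the four reaction energies; reaction energies are ranked with their signs, the more negative being the lower, and not ranked at 1.0 kcal/mol or less apart; structures are not part of the comparison: reactants and products are those optimised at B3LYP-D3(BJ)/def2-SVP for both levels; either member's reaction energy is a difference between the separate, relaxed molecules of the two sides: right-hand side less left-hand side. The cyclobutyl member's reaction energy at B3LYP-D3(BJ)/def2-SVP amounts to -9.0 kcal/mol, the cyanomethyl member's to -6.8 kcal/mol; the cyclobutyl member's reaction energy is the lower of the two, by 2.2 kcal/mol. At B3LYP-D3(BJ)/def2-TZVP the reaction energy of the cyclobutyl member is -4.7 kcal/mol and that of the cyanomethyl member -3.2 kcal/mol: the cyclobutyl member is lower in reaction energy by 1.5 kcal/mol. The cyanomethyl member's reaction energy less the cyclobutyl member's equals the energy of an exchange on paper, in which the cyanomethyl member's reaction runs forwards and the cyclobutyl member's backwards. The step from B3LYP-D3(BJ)/def2-SVP to B3LYP-D3(BJ)/def2-TZVP changes the reaction energy of the cyclobutyl member by +4.3 kcal/mol and that of the cyanomethyl member by +3.6 kcal/mol; the difference between the two changes by 0.7 kcal/mol, from +2.2 kcal/mol to +1.5 kcal/mol. The count for this class covers 245 pairs built from 216 reactions: signs aside, the median is 3.9 kcal/mol for a reaction energy's shift and 0.4 kcal/mol for a difference's change, and 0.8 kcal/mol bounds the change in eight pairs out of ten; a lower member can be named at B3LYP-D3(BJ)/def2-SVP in 179 pairs: at B3LYP-D3(BJ)/def2-TZVP the same member is lower in 162, the other in none, and the call is too close in 17; this pair is one of the pairs counted for the class. On a further pair from this class, no correction is applied: the difference at B3LYP-D3(BJ)/def2-SVP is taken over at B3LYP-D3(BJ)/def2-TZVP, and eight times out of ten that misses by 0.8 kcal/mol or less; in 162 of the 179 ranked pairs the lower member stays the same; a difference changes by 0.4 kcal/mol in the median, a reaction energy on its own shifts by 3.9 kcal/mol: at least twice as much; the accuracy of either level is not what these counts test. For this pair the rule is off by 0.7 kcal/mol, a miss within the 0.8 kcal/mol that covers eight pairs in ten; at B3LYP-D3(BJ)/def2-SVP as at B3LYP-D3(BJ)/def2-TZVP, the lower reaction energy belongs to the cyclobutyl member.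

How often such an estimate holds was counted on some computed cases of the class; for further cases it may hold less often.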